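What can be read off the drawings before any number is asked for? The two reactants are `C[CH2:8][CH:1]=[O:5]` and `N[NH:7][NH2:10]`. In the aldehyde, C1 carries one hydrogen, the doubly bonded O5 and the methylene carbon C8, which bears a methyl group. In the nitrogen chain, the middle nitrogen N7 carries H7 and sits between two amino groups; one of these is N10, which carries H10.

Which bonds does each channel change? Channel 2 is `CC[CH:1]=[O:5].N[NH:7][NH2:10]>>CC[CH2:1][OH:5].[H]/[N:10]=[N:7]/N`. C1-H7 forms and O5-H10 forms, while N7-H7 breaks and N10-H10 breaks. N7-N10 rises to a double bond, and C1-O5 drops to a single bond. The reacting atoms make a ring of six at the saddle point, and the products are `CCCO` and `[H]/N=N/N`. Channel 1 is `C[CH2:8][CH:1]=O.N[NH:7]N>>C[CH3:8].N[N:7](N)[CH:1]=O`. There C8-H7 forms and C1-N7 forms, while N7-H7 breaks and C8-C1 breaks. Its ring at the saddle point has four atoms, and the products are `CC` and `N[N:7](N)[CH:1]=O`. N7-H7 breaks in both channels.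

What would one say from the structures alone? The forecaster reasoned that channel 1 must cleave an unactivated bond between two carbons inside a tight ring of reacting atoms. It thought that the departing ethyl fragment would offer no stabilisation, and that the nitrogen would gain little from being formylated. The forecaster argued that channel 2 breaks no bond between heavy atoms. It reasoned that the two hydrogens handed over should suit the polarity of the carbonyl group, and that the new double bond between the nitrogens would repay a good part of the cost. The forecaster expected that channel 2 would have the lower barrier, with a wide gap between the two.

What has to be fixed before an energy means anything? The convention: energies are given in electronic energy at B3LYP-D3/TZVP in the gas phase, unless something else is named, and a barrier is counted from the separate reactants, each as the data set optimised it on its own. The energies are the RGD1 data set's own, at B3LYP-D3/TZVP; the set assigned each saddle point to its reaction with a trained classifier and reports no path followed from any of them at a DFT level; bond orders and charges are ours, at B3LYP-D3(BJ)/def2-SVP on the data set's geometries. As to which barrier lies beneath the other: the blind forecast that channel 2 would have the lower barrier holds: the barrier in electronic energy at B3LYP-D3/TZVP in the gas phase (above the separate reactants, each as the data set optimised it on its own) on channel 2, 26.0 kcal/mol, is lower than that on channel 1, 58.1 kcal/mol. The size of the separation is a separate matter, and the blind forecast of 45.0 kcal/mol for the gap by which channel 2 would lie below the other, both barriers taken in electronic energy at B3LYP-D3/TZVP in the gas phase (above the separate reactants, each as the data set optimised it on its own), came out 12.9 kcal/mol too large. Stated for the pair, channel 2 has the lower barrier of the two channels told here, and the barrier in electronic energy at B3LYP-D3/TZVP in the gas phase (above the separate reactants, each as the data set optimised it on its own) of channel 2 lies 32.1 kcal/mol below that of channel 1.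

Do the two product sides differ in energy as well? In the calculation, the reaction energy in electronic energy at B3LYP-D3/TZVP in the gas phase (between the molecules of the two sides, each as the data set optimised it on its own) on channel 2, -0.2 kcal/mol, is higher than that on channel 1, -11.6 kcal/mol.

How far has each bond come at its saddle point? That question needs a definition too: the bond orders are of Wiberg's kind, in the IAO basis and the charges are IAO charges, at B3LYP-D3(BJ)/def2-SVP on the data set's geometries. For the six-atom ring, N7-H7 stands at 58% of its change in bond order at the transition state of channel 2, and C1-H7 stands at 55% of its change in bond order. The hydrogen bound for oxygen gives a second pair of figures: N10-H10 stands at 23% of its change in bond order, and O5-H10 stands at 22% of its change in bond order. Setting the two hydrogens side by side, at the transition state of channel 2, N7-H7 is further along than N10-H10, and at the transition state of channel 2, C1-H7 is further along than O5-H10. As a whole, the transition state of channel 2 is early.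

And the four-atom ring? Among its heavy-atom bonds, C1-N7 stands at 63% of its change in bond order at the transition state of channel 1, and C8-C1 stands at 61% of its change in bond order. For the bonds to H7, N7-H7 stands at 45% of its change in bond order, and C8-H7 stands at 29% of its change in bond order. The computed shares say that C1-N7 is further along than C8-H7 at the transition state of channel 1, and the transition state of channel 1 is central.

What charge does the shared hydrogen carry in each ring? On H7, the charge on H7 at the transition state of channel 1, 0.28 e, is more positive than that at the transition state of channel 2, 0.11 e. On the nitrogen it is bonded to in the reactant, the charge on N7 at the transition state of channel 1, -0.04 e, and that at the transition state of channel 2, -0.03 e, are about the same.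

Which share of change in the common bond goes with which barrier?

In this pair the lower barrier in electronic energy at B3LYP-D3/TZVP in the gas phase goes with the larger share of its change in bond order that N7-H7 has made at the transition state.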